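`C[C:1](=O)[O:2]/[C:8](C)=[CH:3]\[C:9](c1ccoc1)=[O:4]`

I start with what is drawn. An acetyl group sits on O2. O2 is bonded to C8, which also carries a methyl group. C8 is double-bonded to C3, a carbon with one hydrogen. C3 is joined to C9, a carbonyl carbon that bears O4 and a furan ring. Here is the step: `C[C:1](=O)[O:2]/[C:8](C)=[CH:3]\[C:9](c1ccoc1)=[O:4]>>C[C:1](=O)[O:4]/[C:9](c1ccoc1)=[CH:3]\[C:8](C)=[O:2]`. I compare the two sides. O4-C1 forms. O2-C1 breaks. C9-C3 rises to a double bond, and C8-O2 rises to a double bond. O4-C9 drops to a single bond, and C3-C8 drops to a single bond. The acetyl group has moved from O2 to O4. The methyl group and the furan ring stay on their carbons. The step drawn here, read from left to right, is a 1,5-shift of an acyl group between the two oxygens of an enol ester of a 1,3-dicarbonyl compound.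

My questions are plain. How high is the barrier? How far does that number move when I change the kind of energy? How far does it move when I keep the geometries and change the level of theory? Where does the step end?

I need a convention before any number. Unless something else is named, an energy here is an electronic energy at ωB97M-V/def2-TZVP on geometries from B3LYP-D3(BJ)/def2-SVP in the gas phase, and a barrier is counted from the reactant at its lowest located minimum. The calculation finds a barrier of 14.1 kcal/mol in electronic energy above the reactant at its lowest located minimum at ωB97M-V/def2-TZVP//B3LYP-D3(BJ)/def2-SVP in the gas phase.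

That is the bare electronic energy. I move on to the next kind. Adding zero-point energy, I reach a barrier of 13.5 kcal/mol in electronic energy with zero-point energy above the reactant at its lowest located minimum at ωB97M-V/def2-TZVP//B3LYP-D3(BJ)/def2-SVP in the gas phase. Enthalpy is next, and I get a barrier of 13.1 kcal/mol in enthalpy above the reactant at its lowest located minimum at ωB97M-V/def2-TZVP//B3LYP-D3(BJ)/def2-SVP in the gas phase. The enthalpy of activation is the difference in enthalpy between the transition state and the reactant. I also note the shift on the geometry's own level. Going from electronic energy to enthalpy at B3LYP-D3(BJ)/def2-SVP in the gas phase lowers the barrier, counted from the reactant at its lowest located minimum, by 1.1 kcal/mol.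

Now free energy. Here I arrive at a barrier of 14.6 kcal/mol in free energy (harmonic, 1 atm) above the reactant at its lowest located minimum at ωB97M-V/def2-TZVP//B3LYP-D3(BJ)/def2-SVP in the gas phase. Treating the low modes after Grimme gives a barrier of 14.2 kcal/mol in free energy (low modes after Grimme, 1 atm) above the reactant at its lowest located minimum at ωB97M-V/def2-TZVP//B3LYP-D3(BJ)/def2-SVP in the gas phase.

The standard state comes next. With harmonic modes I have a barrier of 14.6 kcal/mol in free energy (harmonic, 1 M) above the reactant at its lowest located minimum at ωB97M-V/def2-TZVP//B3LYP-D3(BJ)/def2-SVP in the gas phase. With the Grimme treatment I have a barrier of 14.2 kcal/mol in free energy (low modes after Grimme, 1 M) above the reactant at its lowest located minimum at ωB97M-V/def2-TZVP//B3LYP-D3(BJ)/def2-SVP in the gas phase.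

Now I hold the geometries still and change the level. On the geometries optimised at B3LYP-D3(BJ)/def2-SVP, the saddle point's and those of the minima on both sides, the barrier in electronic energy above the reactant at its lowest located minimum in the gas phase comes to 12.1 kcal/mol at B3LYP-D3(BJ)/def2-SVP, 11.7 kcal/mol at B3LYP/6-31G(d), 15.9 kcal/mol at M06-2X/6-311+G(d,p), 16.2 kcal/mol at M06-2X/def2-TZVP and 14.1 kcal/mol at ωB97M-V/def2-TZVP. I take each change in turn against the geometry's own level. In electronic energy in the gas phase, the change from B3LYP-D3(BJ)/def2-SVP to B3LYP/6-31G(d)//B3LYP-D3(BJ)/def2-SVP moves the barrier, counted from the reactant at its lowest located minimum, by 0.4 kcal/mol, which counts as about the same. Next, in electronic energy in the gas phase, the change from B3LYP-D3(BJ)/def2-SVP to M06-2X/6-311+G(d,p)//B3LYP-D3(BJ)/def2-SVP raises the barrier, counted from the reactant at its lowest located minimum, by 3.8 kcal/mol. And in electronic energy in the gas phase, the change from B3LYP-D3(BJ)/def2-SVP to M06-2X/def2-TZVP//B3LYP-D3(BJ)/def2-SVP raises the barrier, counted from the reactant at its lowest located minimum, by 4.1 kcal/mol.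

Where does the step lead? The step has a reaction energy in electronic energy between the minima at the two ends of the path at B3LYP-D3(BJ)/def2-SVP in the gas phase that comes to -0.4 kcal/mol. It also has a reaction energy in electronic energy between the minima at the two ends of the path at ωB97M-V/def2-TZVP//B3LYP-D3(BJ)/def2-SVP in the gas phase that comes to -0.1 kcal/mol.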